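In `C[C:8](C)=[NH:7].C=[C:6]=[C:3](C)[CH2:4]O>>C=[C:6](/[C:3](C)=[CH:4]\O)[C:8](C)(C)[NH2:7]`, the bonds to be made are C8-C6 and N7-H4, and the bond to be broken is C4-H4. In this step a carbon-carbon bond forms, a hydrogen-nitrogen bond forms, a carbon-hydrogen bond breaks, a carbon-carbon single bond becomes a double bond, a carbon-carbon double bond becomes a single bond and a carbon-nitrogen double bond becomes a single bond; the steps of its class, steps that start from two molecules, taken from a public data set and computed anew, all share this pattern of bonds between the same elements. In the steps of one class the same bonds change and the same ones share an atom; the members have at most 10 non-hydrogen atoms.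

What are the two molecules? One, `C[C:8](C)=[NH:7]`, is the imine of acetone: C8 carries two methyl groups and a double bond to N7, and N7 carries one hydrogen. The other, `C=[C:6]=[C:3](C)[CH2:4]O`, is an allene with an alcohol carbon on one side. C6 stands at the centre of the allene, double-bonded to an unlabelled methylene carbon and to C3. C3 carries a methyl group and C4. C4 carries the hydroxyl group, H4 and a second hydrogen.

Which atoms do the changing bonds join? C8-C6 joins the imine carbon to the central carbon of the allene, and to neither of its end carbons. H4 belongs to the other two bonds: the hydroxyl-bearing C4 gives it up to the imine nitrogen N7.

What becomes of the double bonds? C8-N7 drops to a single bond. C6-C3 drops to a single bond. C3-C4 rises to a double bond.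

How do the reacting atoms stand at the saddle point? There C8, N7, H4, C4, C3 and C6 form a ring of six atoms.

What is new in the product, `C=[C:6](/[C:3](C)=[CH:4]\O)[C:8](C)(C)[NH2:7]`? C8 now bears an amino group, which holds H4, and is bonded to C6. C4 is now an enol carbon, with its hydroxyl group and one hydrogen.

The two barriers are taken from the separated molecules; one level serves throughout, B3LYP-D3(BJ)/def2-SVP, for geometries and harmonic frequencies too; free energies are for ideal gases at 1 atm each, 298.15 K; in this class two molecules meet at the saddle point. From electronic to Gibbs free energy a barrier adds three changes: zero-point energy, thermal enthalpy, and entropy times minus the temperature. For this step the calculation gives 24.7 kcal/mol in electronic energy and 36.4 kcal/mol in free energy: its correction is +11.7 kcal/mol. The entropy term alone comes to +13.8 kcal/mol: at the saddle point two molecules move as one unit, and free motion has turned into vibration. Over 34 counted steps of the class: a median correction of +11.7 kcal/mol, +10.7 kcal/mol to +12.2 kcal/mol for four in five; this step's correction lies inside that range. With 11.7 kcal/mol added, the electronic barrier met the barrier in free energy within 1.0 kcal/mol in at least four of five counted steps; the same serves for a further step of the class. Here: 24.7 kcal/mol plus 11.7 kcal/mol makes 36.4 kcal/mol, against 36.4 kcal/mol computed: 0.0 kcal/mol apart, inside the margin.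

How often such an estimate holds was counted on some computed cases of the class; for further cases it may hold less often.

On the same geometries the more reliable ωB97M-V/def2-TZVP gives this step an electronic barrier of 36.2 kcal/mol.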